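The reactant `CC(=O)O[CH2:6][CH2:3][O:5][CH:8]=[O:2]` carries two ester groups on a two-carbon chain. C6 bears the acetate oxygen and the hydrogen H6; its neighbour C3 is a methylene carbon bound through O5 to the formyl carbon C8, whose carbonyl oxygen is O2. With labels the step is `CC(=O)O[CH2:6][CH2:3][O:5][CH:8]=[O:2]>>CC(=O)O[CH:6]=[CH2:3].[O:5]=[CH:8][OH:2]`. Read from the drawn structures, H6-O2 forms, H6-C6 breaks and C3-O5 breaks. C6-C3 rises to a double bond, O5-C8 rises to a double bond, and C8-O2 drops to a single bond. The products are the vinyl ester `[CH2:3]=[CH:6]OC(C)=O` and the acid `[O:5]=[CH:8][OH:2]`. At the transition state the reacting atoms form a ring of six atoms: H6, O2, C8, O5, C3 and C6.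

How high does this saddle point lie, and what does that height depend on once the kind of energy and the level are varied? A convention has to be fixed for this: unless something else is named, an energy here is an electronic energy at ωB97M-V/def2-TZVP on geometries from B3LYP-D3(BJ)/def2-SVP in the gas phase, and a barrier is counted from the reactant at its lowest located minimum. On that footing the computed result is a barrier of 56.5 kcal/mol in electronic energy above the reactant at its lowest located minimum at ωB97M-V/def2-TZVP//B3LYP-D3(BJ)/def2-SVP in the gas phase.

The kind of energy is taken up next. Zero-point energy is the vibrational energy that a molecule keeps even in its lowest vibrational state, counted over all its modes. With this term included, the calculation gives a barrier of 51.2 kcal/mol in electronic energy with zero-point energy above the reactant at its lowest located minimum at ωB97M-V/def2-TZVP//B3LYP-D3(BJ)/def2-SVP in the gas phase. The thermal terms lead to a barrier of 51.4 kcal/mol in enthalpy above the reactant at its lowest located minimum at ωB97M-V/def2-TZVP//B3LYP-D3(BJ)/def2-SVP in the gas phase. The next quantity is a barrier of 50.2 kcal/mol in free energy (harmonic, 1 atm) above the reactant at its lowest located minimum at ωB97M-V/def2-TZVP//B3LYP-D3(BJ)/def2-SVP in the gas phase. How does the treatment of the low modes enter? With that treatment the same saddle point has a barrier of 50.8 kcal/mol in free energy (low modes after Grimme, 1 atm) above the reactant at its lowest located minimum at ωB97M-V/def2-TZVP//B3LYP-D3(BJ)/def2-SVP in the gas phase. The same steps can be quoted as shifts. For the zero-point term, going from electronic energy to electronic energy with zero-point energy at B3LYP-D3(BJ)/def2-SVP in the gas phase lowers the barrier, counted from the reactant at its lowest located minimum, by 5.3 kcal/mol. For the free energy, going from electronic energy to free energy (harmonic, 1 atm) at B3LYP-D3(BJ)/def2-SVP in the gas phase lowers the barrier, counted from the reactant at its lowest located minimum, by 6.3 kcal/mol.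

The level of theory is the second variable, with the geometries kept as they are. Set side by side, the barrier in electronic energy above the reactant at its lowest located minimum in the gas phase, always with the saddle point and the minima on both sides as optimised at B3LYP-D3(BJ)/def2-SVP, comes to 52.8 kcal/mol at B3LYP-D3(BJ)/def2-SVP, 59.5 kcal/mol at M06-2X/6-311+G(d,p), 54.6 kcal/mol at PBE0-D3(BJ)/def2-SVP and 56.5 kcal/mol at ωB97M-V/def2-TZVP. Against the geometry's own level, going from B3LYP-D3(BJ)/def2-SVP to PBE0-D3(BJ)/def2-SVP//B3LYP-D3(BJ)/def2-SVP, in electronic energy in the gas phase, raises the barrier, counted from the reactant at its lowest located minimum, by 1.8 kcal/mol. Likewise, going from B3LYP-D3(BJ)/def2-SVP to M06-2X/6-311+G(d,p)//B3LYP-D3(BJ)/def2-SVP, in electronic energy in the gas phase, raises the barrier, counted from the reactant at its lowest located minimum, by 6.7 kcal/mol. These values are quoted as alternatives for one stationary point, and no verdict among the levels is given.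

What remains is the standard state of the free energy. For the other standard state the calculation finds a barrier of 50.2 kcal/mol in free energy (harmonic, 1 M) above the reactant at its lowest located minimum at ωB97M-V/def2-TZVP//B3LYP-D3(BJ)/def2-SVP in the gas phase.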